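Note to self: one saddle point, several numbers called the barrier. The bonds to track in `n1cc(O)ccc1C1CC[N:4](CC(Nc2cccc(c2)C)=O)CC1.C=C[CH2:7][Br:2]>>C=C[CH2:7][N@+:4]1(CC(=O)Nc2cccc(C)c2)CC[C@@H](c2ccc(O)cn2)CC1.[Br-:2]`: N4-C7 forms and C7-Br2 breaks. What happens here is a halide displacement at carbon by a tertiary amine. The substrate carries a saturated six-membered ring with one nitrogen in it. That nitrogen is N4, bonded to three carbons: two ring carbons and the methylene of the amide arm. C7 is the methylene carbon of the allyl bromide, holding Br2 and joined to the vinyl group. In the product N4 has a fourth carbon, C7, and a formal positive charge, and Br2 stands alone as bromide.

Open questions. How high is the saddle point? Does that figure stay put when the kind of energy changes? And what becomes of it when the zero of the count moves?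

Convention first: values are gas-phase electronic energy, counted from the separate molecules, unless noted. The neural network potential OrbMol v2 yielded the energies and structures. This step has a barrier of 22.0 kcal/mol, in electronic energy, above the separated molecules. The path was traced from a single initial conformer.

Now the kind of energy. The treatment named next places each vibration between an oscillator and a free rotor, and the softer the vibration, the closer to the rotor. Free energy (1 atm, 298 K, low modes treated after Grimme) in place of electronic energy lifts the barrier counted from the separated molecules by 15.0 kcal/mol. The step then carries a barrier of 37.0 kcal/mol, in free energy, above the separate molecules.

Next, the zero itself, since the count can begin somewhere other than the separated molecules. The same saddle point also has a barrier of 26.3 kcal/mol, in electronic energy, above the complex of the two partners. The electronic barrier is 4.3 kcal/mol higher from the complex of both partners than from the isolated molecules. The fourth number for this one saddle point is a barrier of 29.0 kcal/mol, in free energy, above the partners' complex. The potential was built to copy ωB97M-V/def2-TZVPD.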